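`C[C:9](C)=[S+:3][O-:7].O=C/[CH:6]=[CH:1]/c1ccco1`

Which bonds have to be made, and which broken, at C9, S3, O7, C6 and C1 in this step, `C[C:9](C)=[S+:3][O-:7].O=C/[CH:6]=[CH:1]/c1ccco1>>C[C:9]1(C)[S:3][O:7][C@@H:6](C=O)[C@@H:1]1c1ccco1`?

As drawn, from left to right, this step is a 1,3-dipolar cycloaddition of a sulfine (a thiocarbonyl oxide) to an alkene.

What stands on the left? One molecule is the sulfine: C9 is doubly bonded to S3, S3 carries a positive formal charge and O7 a negative one, and two methyl groups sit on C9. The other is an unsaturated aldehyde with the double bond C1-C6, drawn with its two substituents on opposite sides. C6 bears the formyl group, and C1 bears a furan ring, attached through the ring carbon next to the furan oxygen.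

What is new on the right? Two bonds form. C9-C1 joins the sulfine carbon to the alkene carbon with the furan ring, and O7-C6 joins the sulfine oxygen to the alkene carbon with the formyl group.

What is gone? No bond is cut outright. C9-S3 drops to a single bond, and C1-C6 drops to a single bond. The two formal charges on S3 and O7 are gone as well.

What is the molecule on the right? Two molecules have become one, a neutral five-membered ring with sulfur and oxygen as neighbours. C6 and C1 are drawn there as stereocentres, each with one hydrogen.

The class is one in which two molecules become one; each reaction energy is the difference between the separate, relaxed molecules of the two sides: what the product side has, less what the reactant side has; energies, geometries and harmonic frequencies alike come from B3LYP-D3(BJ)/def2-SVP, gas phase; each species counts as an ideal gas at 1 atm, 298.15 K. In electronic energy the reaction energy is -27.1 kcal/mol, in free energy -10.2 kcal/mol: this step's correction comes to +16.9 kcal/mol. Two molecules end as one, so free motion has turned into vibration: the entropy term alone comes to +14.1 kcal/mol; the rest of the correction, +2.8 kcal/mol, is zero-point energy and thermal enthalpy. Over all 22,021 computed steps in which two molecules become one, whatever their class, none larger than 28 non-hydrogen atoms, the median of the corrections is +18.1 kcal/mol and four in five fall between +16.1 kcal/mol and +19.7 kcal/mol; without a class to go by, the estimate is the electronic reaction energy plus 18.1 kcal/mol, give or take 2.0 kcal/mol. The margin is too narrow for some kinds of joining, though, whose correction is only about 15 kcal/mol. Within the class, over 512 counted steps, the correction has its median at +18.6 kcal/mol; +17.7 kcal/mol to +19.7 kcal/mol holds four of five; the step told here stands under that range. For a further step of the class: add 18.6 kcal/mol to its electronic reaction energy to obtain the one in free energy; margin 1.1 kcal/mol, as far as that range reaches from the median; both margins are on the correction between the two kinds of energy, neither on the level's own error. Worked on this step, the rule by the count of molecules gives -9.0 kcal/mol; computed: -10.2 kcal/mol; 1.2 kcal/mol apart, inside the count's margin of 2.0 kcal/mol. By the class's median, -27.1 kcal/mol plus 18.6 kcal/mol, the estimate for this step is -8.5 kcal/mol: a gap of 1.7 kcal/mol to the computed -10.2 kcal/mol, outside the class's margin of 1.1 kcal/mol; of the two the rule by the count of molecules lands nearer. A basis as small as def2-SVP describes oxidised sulfur poorly. On the same geometries the more reliable ωB97M-V/def2-TZVP gives this step an electronic reaction energy of -23.7 kcal/mol.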